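The reacting atoms of `CC(=O)OCC[S:4][O:1][CH2:3][C:8]#[CH:2]` sit in one chain. S4 carries a two-carbon linker whose far end holds the ester group, and on its other side S4 is bonded to O1. O1 in turn is bonded to the methylene carbon C3, and C3 is bonded to C8, one end of a carbon-carbon triple bond whose other end, C2, is the terminal carbon with its one hydrogen. The drawn product is `CC(=O)OCC[S@:4]([CH:2]=[C:8]=[CH2:3])=[O:1]`: S4 now carries O1 as a doubly bound oxygen and stands on C2, while C2, C8 and C3 make up an allene with a methylene end at C3.

The step drawn here, read from left to right, is a [2,3]-sigmatropic rearrangement of a propargylic sulfenate to an allenyl sulfoxide.

Reading the two drawings against each other, C2-S4 forms and C3-O1 breaks. O1-S4 rises to a double bond and C8-C3 rises to a double bond, while C2-C8 goes from a triple to a double bond. S4, O1, C3, C8 and C2 are the five atoms of the ring that the reacting atoms form at the transition state.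

From these structures one would expect a single cyclic transition state, and the path should then run in one stage with no intermediate. The forecaster assumed that the step would run readily. The forecaster reasoned that the C3-O1 rupture should lead because the alkyne terminus C2 should be a poor acceptor until that bond has loosened. The forecaster judged that the sulfoxide sulfur-oxygen bond should make the step clearly exothermic, so the transition state should be early.

What follows is electronic energy at B3LYP-D3(BJ)/def2-SVP in the gas phase wherever nothing else is named, with each barrier counted from the minimum at the reactant end of the path. By bond order is meant the Wiberg bond order in the IAO basis.

Where does the transition state lie? The transition state comes at 44% of the stretch of the path in which the bonds change. The two bonds to read there are C2-S4 and C3-O1: 44% into the stretch of the path in which the bonds change, the electronic energy at B3LYP-D3(BJ)/def2-SVP in the gas phase stands at 22.5 kcal/mol above the minimum at the reactant end of the path; C2-S4 is 2.33 Å long (bond order 0.38), C3-O1 is 1.87 Å long (0.50). For the height of this saddle point, the calculation gives a 24.1 kcal/mol barrier in electronic energy above the minimum at the reactant end of the path at ωB97M-V/def2-TZVP//B3LYP-D3(BJ)/def2-SVP in the gas phase. The path itself has a 22.5 kcal/mol barrier in electronic energy above the minimum at the reactant end of the path at B3LYP-D3(BJ)/def2-SVP in the gas phase. The blind forecast of 16.0 kcal/mol for the barrier in electronic energy above the minimum at the reactant end of the path at B3LYP-D3(BJ)/def2-SVP in the gas phase was 6.5 kcal/mol too low.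

Do C2-S4 and C3-O1 change one after the other? At the transition state, C3-O1 and C2-S4 are about equally far along. C3-O1 is half changed at 45% of the stretch of the path in which the bonds change, and C2-S4 is half changed at 46% of that stretch. As to the sequence, the blind forecast that C3-O1 would change before C2-S4 along the path stays open: the calculation does not settle it. The blind forecast that the transition state would be early does not hold: judged by how far the bond changes have come at the transition state, 47% on average (under 40% early, over 60% late), the transition state is central; the per cent of the stretch says where it lies on the way, which is another measure. For the overall course of the path, the blind forecast that the path would run in one stage holds: along the path the bonds change in one stage.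

Now to C2-S4 and C3-O1 once again: 99% into the stretch of the path in which the bonds change, the electronic energy at B3LYP-D3(BJ)/def2-SVP in the gas phase stands at 9.3 kcal/mol above the minimum at the reactant end of the path; C2-S4 is 1.88 Å long (bond order 0.77), C3-O1 is 2.74 Å long (0.05). At 99% of that stretch the path is not yet at its end: the energy there lies 4.8 kcal/mol above the minimum at the product end of the path. For the step as a whole the calculation finds a reaction energy in electronic energy between the minima at the two ends of the path at B3LYP-D3(BJ)/def2-SVP in the gas phase that comes to 4.5 kcal/mol. A basis as small as def2-SVP describes oxidised sulfur poorly. With the geometries unchanged, a better level, ωB97M-V/def2-TZVP, gives this step a reaction energy of -3.6 kcal/mol. In electronic energy the step is therefore downhill, not uphill.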